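`C=[C:7](OC(=O)[CH:4]=[CH2:6])[C:8](C)=O`

Four atoms, C7, C4, C6 and C8, make up the ring in which the bonds change at the saddle point of this reaction: `C=[C:7](OC(=O)[CH:4]=[CH2:6])[C:8](C)=O>>C=[C:7]1OC(=O)[CH:4]1[CH2:6][C:8](C)=O`. The steps of one class all share one pattern of changing bonds between the same elements; in this step two carbon-carbon bonds form, a carbon-carbon bond breaks and a carbon-carbon double bond becomes a single bond; the members are steps that start from one molecule, taken from a public data set and computed anew. For the class it counts which bonds change and which of them share an atom, nothing else in the molecule; no member has more than 10 non-hydrogen atoms.

The reactant `[CH2:6]=[CH:4]C(=O)O[C:7](=C)[C:8](C)=O` is an acrylate ester of an enol. The acrylate part is a carbonyl carbon carrying the vinyl unit of C4 and C6, with C4 attached to the carbonyl carbon and bearing one hydrogen, while C6 is the terminal methylene end of that double bond. The carbonyl carbon is joined through the ester oxygen to C7. C7 is itself an alkene carbon: a double bond ties it to a terminal methylene group outside the reacting atoms, and its third bond goes to C8. C8 is the ketone carbon of an acetyl group and bears a methyl group and the ketone oxygen. In the step C7-C8 breaks and C8-C6 forms, which places the acetyl group on C6 in place of C7. C7-C4 forms as well, and C4-C6 drops to a single bond. The product `C=[C:7]1OC(=O)[CH:4]1[CH2:6][C:8](C)=O` contains a new ring of four atoms, a lactone closed by C7-C4 through the ester oxygen and the carbonyl carbon. C7 in that ring bears the methylene group by its double bond, C4 bears one hydrogen and the new side chain, and C6, now a methylene carbon, links C4 to the acetyl group at C8.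

In this class one molecule passes through the saddle point; its barriers here are measured from the minimum at the reactant end of the path, at B3LYP-D3(BJ)/def2-SVP, gas phase, on that level's own geometries and harmonic frequencies. At absolute zero the vibrations still hold energy, the zero-point energy; its change up to the saddle point corrects the electronic barrier. The electronic barrier of this step, 72.3 kcal/mol, becomes 71.3 kcal/mol with zero-point energy: the correction amounts to -1.0 kcal/mol. The class is counted over 257 steps: their median correction is -2.0 kcal/mol, and four in five of them fall between -3.1 kcal/mol and -1.3 kcal/mol; the step told here lies over that range. With only the electronic barrier of a further step in hand: take off 2.0 kcal/mol, keep 1.1 kcal/mol as margin; at least four of five counted steps lay inside. What the median correction gives here, 70.3 kcal/mol, misses the computed 71.3 kcal/mol by 1.0 kcal/mol: inside the margin; the margin is the longer of that range's two sides from the median, so a step beyond the end nearer the median can still lie inside it.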